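In the reactant `COC[C@H:6]([CH:3]=[CH2:1])[O:5][C:8]#[N:9]` the carbon C6 bears three groups: a methoxymethyl group, the vinyl group made of C3 and C1, and the oxygen O5 of a cyanate group. O5 is joined to C8, and C8 carries the terminal nitrogen N9. In the product `COC/[CH:6]=[CH:3]/[CH2:1][N:9]=[C:8]=[O:5]` the nitrogen sits on C1 and the chain of N9, C8 and O5 has become an isocyanate group. One bond, N9-C1, forms and one bond, O5-C6, breaks. C6-C3 and O5-C8 rise to double bonds, C8-N9 drops from a triple to a double bond, and C3-C1 drops to a single bond. At the transition state the reacting atoms form a ring of six atoms.

The forecaster pictured a single sigmatropic shift in which all six atoms reorganise at once, so that no charged intermediate would be needed. It reasoned that the carbon-oxygen bond to be lost should already be weak and polarised. The forecaster thought the methoxymethyl group would neither hinder nor strongly speed the shift, and that the unsubstituted alkene end should leave the approach open. For the reaction energy the forecaster argued that an isocyanate should be much more stable than a cyanate. It expected a small further stabilisation from moving the alkene from a terminal to an internal trans position.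

An energy needs its convention: barriers are counted from the reactant at its lowest located minimum; unless something else is named they are given in electronic energy, in the gas phase, at ωB97M-V/def2-TZVP//B3LYP-D3(BJ)/def2-SVP. The saddle point then stands at a barrier of 18.0 kcal/mol in electronic energy above the reactant at its lowest located minimum at ωB97M-V/def2-TZVP//B3LYP-D3(BJ)/def2-SVP in the gas phase. The blind forecast of 21.0 kcal/mol for the barrier in electronic energy above the reactant at its lowest located minimum at ωB97M-V/def2-TZVP//B3LYP-D3(BJ)/def2-SVP in the gas phase was 3.0 kcal/mol too high. On the energy released, the blind forecast of -28.0 kcal/mol for the reaction energy in electronic energy between the separate, relaxed molecules of the two sides at ωB97M-V/def2-TZVP//B3LYP-D3(BJ)/def2-SVP in the gas phase was 2.1 kcal/mol too low.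

The same saddle point can be quoted in other kinds of energy. As a start, going from electronic energy to electronic energy with zero-point energy at B3LYP-D3(BJ)/def2-SVP in the gas phase lowers the barrier, counted from the reactant at its lowest located minimum, by 1.1 kcal/mol. The enthalpy of activation is the difference in enthalpy between the transition state and the reactant, that is, the electronic energy with zero-point and thermal terms added on both sides. For this step, going from electronic energy to enthalpy at B3LYP-D3(BJ)/def2-SVP in the gas phase lowers the barrier, counted from the reactant at its lowest located minimum, by 1.5 kcal/mol. With the entropy term included, going from electronic energy to free energy (harmonic, 1 atm) at B3LYP-D3(BJ)/def2-SVP in the gas phase moves the barrier, counted from the reactant at its lowest located minimum, by 0.1 kcal/mol, which counts as about the same. The final entry of this series is a barrier of 17.5 kcal/mol in free energy (low modes after Grimme, 1 M) above the reactant at its lowest located minimum at ωB97M-V/def2-TZVP//B3LYP-D3(BJ)/def2-SVP in the gas phase.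

The geometries can be kept and the level changed: the barrier in electronic energy above the reactant at its lowest located minimum in the gas phase, always with the saddle point and the minima on both sides as optimised at B3LYP-D3(BJ)/def2-SVP, comes to 13.3 kcal/mol at B3LYP-D3(BJ)/def2-SVP, 12.3 kcal/mol at B3LYP-D3(BJ)/6-31G(d), 11.3 kcal/mol at B3LYP-D3(BJ)/def2-TZVP, 14.5 kcal/mol at PBE0-D3(BJ)/def2-TZVP and 18.0 kcal/mol at ωB97M-V/def2-TZVP. In a continuum of a polar solvent, going from the gas phase to the SMD (solvation model based on density) continuum model of acetonitrile at B3LYP-D3(BJ)/def2-SVP, in electronic energy, lowers the barrier, counted from the reactant at its lowest located minimum, by 2.2 kcal/mol. For the other solvent, going from the gas phase to the SMD (solvation model based on density) continuum model of toluene at B3LYP-D3(BJ)/def2-SVP, in electronic energy, lowers the barrier, counted from the reactant at its lowest located minimum, by 1.4 kcal/mol.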